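The groups around the reacting atoms can be read straight off the drawing: `[CH2:5][C@@]1(CCc2c(C1=O)ccc(c2)-c1ccc(NC(=O)Nc2ccccc2)cc1)F.C([CH:4]=[CH2:3])#N>>c1c2c(ccc1-c1ccc(NC(Nc3ccccc3)=O)cc1)C(=O)[C@](F)([CH2:5][CH2:3][CH:4]C#N)CC2`. In the substrate, C5 is a methylene radical carbon joined to a ring carbon that bears fluorine and sits next to the ring ketone. In the acrylonitrile, C3 is the bare methylene end of the double bond and C4 carries the cyano group. As drawn, the step is an addition of a carbon radical to an alkene that carries an acceptor group. One bond forms, C5-C3, and C3-C4 turns into a single bond, with the radical now on C4.

The forecaster reasoned that forming a sigma bond at the expense of a pi bond should release energy and place the transition state early, with a long forming bond. It reasoned that a primary alkyl radical should be reactive and should match an electron-poor alkene. The forecaster thought the quaternary carbon beside C5 should hinder the attack only slightly. It argued that the fluorine and the carbonyl group would pull electron density from C5 and weaken that match slightly. The forecaster assumed that some attraction between the acrylonitrile and the aryl urea framework might be lost at the transition state. The forecaster concluded that the barrier should sit somewhat above that of an ordinary primary alkyl radical. The forecaster inferred a long forming bond from the early character and the slight hindrance at C5.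

The transition state shows C5-C3 measuring 2.32 Å at the saddle point and C3-C4 measuring 1.35 Å in the transition structure. The forecast of 2.30 Å for C5-C3 ended up 0.02 Å too short. The reactant side has C3-C4 of length 1.33 Å at the reactant end of the path. The product side has a C5-C3 separation of 1.53 Å at the path's product end and C3-C4 measuring 1.49 Å at the path's end.

How high is the climb? The neural network potential OrbMol v2 produced both energies and geometries. The scale is gas-phase electronic energy, from the complex of both partners. This addition has a barrier of 5.3 kcal/mol. The blind guess of 8.0 kcal/mol for the barrier turned out 2.7 kcal/mol too high. For the whole step the calculation shows a reaction energy of -31.4 kcal/mol, from start to end of the path. One conformer and arrangement of the partners was followed, and a lower one is not ruled out. The potential approximates ωB97M-V/def2-TZVPD.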